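`N#C/[CH:2]=[CH:8]\[CH:4]=[CH2:1].FC(F)(F)[CH:6]=[O:9]`

Start with the ring. Six atoms carry the change: C2, C8, C4, C1, O9 and C6. Four come from the diene `[CH2:1]=[CH:4]/[CH:8]=[CH:2]\C#N`, the chain running from C2 through C8 and C4 to C1. Two come from the aldehyde `[O:9]=[CH:6]C(F)(F)F`, C6 and O9. The cyano group stands on C2. The trifluoromethyl group stands on C6. C1 is the methylene end.

I walk round the ring. C2-C6 forms. C1-O9 forms. Those are the two new bonds. C8-C4 rises to a double bond. C2-C8 drops to a single bond, and so does C4-C1. C6-O9 drops to a single bond. That gives `N#C[C@H]1C=CCO[C@H]1C(F)(F)F`, a six-membered ring with one oxygen in it. The transition state of this step has the exo shape. I take that as given and move on.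

So there is one saddle point to talk about. How high is it? Counted from where? And does the figure stay put when the level of theory changes on the same geometries? A barrier is a difference between two points. I fix both ends now.

What follows is electronic energy at ωB97M-V/def2-TZVP on geometries from B3LYP-D3(BJ)/def2-SVP in the gas phase wherever nothing else is named, with each barrier counted from the separated molecules. The calculation gives the step a 26.6 kcal/mol barrier in electronic energy above the separated molecules at ωB97M-V/def2-TZVP//B3LYP-D3(BJ)/def2-SVP in the gas phase.

Now I move the zero to a second starting point. The same saddle point then carries a 29.0 kcal/mol barrier in electronic energy above the complex of the two partners at ωB97M-V/def2-TZVP//B3LYP-D3(BJ)/def2-SVP in the gas phase. I check the distance between the two zeros at the geometry's own level. Counted from the complex of the two partners the barrier in electronic energy at B3LYP-D3(BJ)/def2-SVP in the gas phase is 4.9 kcal/mol higher than counted from the separated molecules. Keep basis-set superposition in mind: with a double-zeta basis, partners that sit close use each other's basis functions, so the complex and the saddle point both come out a few kcal/mol too low relative to the separated molecules.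

Next I keep the geometries and swap the level. All the numbers belong to one saddle point. Side by side, the barrier in electronic energy above the separated molecules in the gas phase, always with the saddle point and the minima on both sides as optimised at B3LYP-D3(BJ)/def2-SVP, comes to 20.4 kcal/mol at B3LYP-D3(BJ)/def2-SVP, 19.6 kcal/mol at B3LYP-D3(BJ)/6-31G(d), 24.7 kcal/mol at M06-2X/6-311+G(d,p), 21.9 kcal/mol at M06-2X/6-31G(d) and 26.6 kcal/mol at ωB97M-V/def2-TZVP.

I take the geometry's own level as the reference. Three shifts to read, one at a time. First, set against B3LYP-D3(BJ)/def2-SVP, B3LYP-D3(BJ)/6-31G(d)//B3LYP-D3(BJ)/def2-SVP moves the barrier, counted from the separated molecules, by 0.8 kcal/mol, which counts as about the same, both in electronic energy in the gas phase. Second, set against B3LYP-D3(BJ)/def2-SVP, M06-2X/6-31G(d)//B3LYP-D3(BJ)/def2-SVP raises the barrier, counted from the separated molecules, by 1.4 kcal/mol, both in electronic energy in the gas phase. Third, set against B3LYP-D3(BJ)/def2-SVP, M06-2X/6-311+G(d,p)//B3LYP-D3(BJ)/def2-SVP raises the barrier, counted from the separated molecules, by 4.2 kcal/mol, both in electronic energy in the gas phase.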